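The bonds to make and break in `O=C(c1cc(=O)[c:3]([O:5][C:7](C)([CH:6]=[CH2:2])C)[cH:8]n1C)Nc1cnccc1>>O=C1C=C(N([C@H:8]([C:3]1=[O:5])[CH2:2][CH:6]=[C:7](C)C)C)C(Nc1cccnc1)=O`: C2-C8 forms and C7-O5 breaks. The reaction is the Claisen rearrangement of an allyl aryl ether.

Now the neighbours of those atoms. O5 sits on the ring carbon C3 and links it to C7. C7 carries two methyl groups and C6, and C6 is joined by a double bond to C2, a terminal methylene group. C8 is the ring carbon next to C3; it carries one hydrogen and is bonded to the ring nitrogen, which has a methyl group of its own. The amide group sits on the other ring carbon beside that nitrogen. The chain C2, C6, C7, O5, C3, C8 joins the two atoms of the new bond.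

Comparing the two drawings also gives changes inside that chain: C3-C8 becomes a single bond, O5-C3 turns into a double bond, C6-C7 becomes double, and C2-C6 turns into a single bond.

Questions to keep open: how long are C2-C8 and C7-O5 in the transition structure, how high is the barrier, and where does the product sit in energy?

Lengths for scale: the reactant has a C7-O5 separation of 1.46 Å in the path's first minimum, and the product has C2-C8 measuring 1.55 Å in the path's last minimum. The optimised saddle point shows C2-C8 at 2.20 Å and C7-O5 at 2.10 Å at the saddle point.

A note for the next numbers: Wiberg bond orders are those of GFN2-xTB. What do the two drawn changes look like in those terms? The calculation finds a bond order of 0.33 for C2-C8 in the transition state and a bond order of 0.27 for C7-O5. And the bonds of the ring? Here the saddle point shows a bond order of 1.26 for C3-C8 and a bond order of 1.49 for O5-C3. On the other side of the chain, the same structure has a bond order of 1.38 for C6-C7 and a bond order of 1.50 for C2-C6.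

Now the energy questions. Behind energies and coordinates stands OrbMol v2, a neural network potential. One convention covers the rest of these notes: counting starts at the path's first minimum, in gas-phase electronic energy, if nothing else is said. How high is the step? The calculation puts it at a barrier of 29.7 kcal/mol. And where does the product sit? The computed answer is a reaction energy of -0.7 kcal/mol between the path's two minima. The path was traced from a single initial conformer. The potential was trained to match ωB97M-V/def2-TZVPD. The energy of the saddle point was lowered by three tenths of a kcal/mol, to agree with DFT on similar steps.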